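The question: how high is the barrier for the addition of `CO[CH:7]=[C:6]=O` to `COC(=O)OC[CH:5]=[O:8]`, and what does each level of theory give for this same saddle point?

C7-C5 forms and C6-O8 forms; these are the two new bonds. C7-C6 drops to a single bond, and C5-O8 drops to a single bond. In `CO[CH:7]=[C:6]=O`, C7 carries the methoxy group and a hydrogen, and C6 stands between C7 and its own outer oxygen, with a double bond on each side. In `COC(=O)OC[CH:5]=[O:8]`, C5 is the aldehyde carbon and O8 is its oxygen, and a methylene group on C5 leads through oxygen to the methyl carbonate. The product `COC(=O)OC[C@H:5]1[O:8][C:6](=O)[C@@H:7]1OC` is drawn with a four-membered ring. That ring runs through C5, C7, C6 and O8. C6 remains a carbonyl carbon, C7 bears the methoxy group and C5 bears the side chain.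

The saddle point and the minima on both sides were optimised at B3LYP-D3(BJ)/def2-SVP. Every other level below is a single point on those geometries. How high is the barrier at the geometry's own level, what is the reaction energy, and what number does each other level return?

What follows is electronic energy at B3LYP-D3(BJ)/def2-SVP in the gas phase wherever nothing else is named, with each barrier counted from the separated molecules. For the addition itself, the calculation arrives at a 7.4 kcal/mol barrier in electronic energy above the separated molecules at B3LYP-D3(BJ)/def2-SVP in the gas phase. Beside it stands a -43.2 kcal/mol reaction energy in electronic energy between the separate, relaxed molecules of the two sides at B3LYP-D3(BJ)/def2-SVP in the gas phase.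

What happens when the functional stays and the basis set is exchanged? On the same geometries, the calculation returns a 10.9 kcal/mol barrier in electronic energy above the separated molecules at B3LYP-D3(BJ)/def2-TZVP//B3LYP-D3(BJ)/def2-SVP in the gas phase. The two sides of the reaction are separated by a -36.9 kcal/mol reaction energy in electronic energy between the separate, relaxed molecules of the two sides at B3LYP-D3(BJ)/def2-TZVP//B3LYP-D3(BJ)/def2-SVP in the gas phase. In electronic energy in the gas phase, the change from B3LYP-D3(BJ)/def2-SVP to B3LYP-D3(BJ)/def2-TZVP//B3LYP-D3(BJ)/def2-SVP raises the barrier, counted from the separated molecules, by 3.5 kcal/mol.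

And when the basis set stays and the functional is exchanged? Now the computed value is a 6.9 kcal/mol barrier in electronic energy above the separated molecules at PBE0-D3(BJ)/def2-SVP//B3LYP-D3(BJ)/def2-SVP in the gas phase. For the two sides, the same geometries yield a -51.3 kcal/mol reaction energy in electronic energy between the separate, relaxed molecules of the two sides at PBE0-D3(BJ)/def2-SVP//B3LYP-D3(BJ)/def2-SVP in the gas phase. In electronic energy in the gas phase, the change from B3LYP-D3(BJ)/def2-SVP to PBE0-D3(BJ)/def2-SVP//B3LYP-D3(BJ)/def2-SVP moves the barrier, counted from the separated molecules, by 0.6 kcal/mol, which counts as about the same.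

Two levels remain, and each differs from the geometry's own level in both functional and basis set. What do they give? One of them returns a 10.8 kcal/mol barrier in electronic energy above the separated molecules at M06-2X/6-31G(d)//B3LYP-D3(BJ)/def2-SVP in the gas phase. Its counterpart for the two sides is a -47.9 kcal/mol reaction energy in electronic energy between the separate, relaxed molecules of the two sides at M06-2X/6-31G(d)//B3LYP-D3(BJ)/def2-SVP in the gas phase. In electronic energy in the gas phase, the change from B3LYP-D3(BJ)/def2-SVP to M06-2X/6-31G(d)//B3LYP-D3(BJ)/def2-SVP raises the barrier, counted from the separated molecules, by 3.4 kcal/mol.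

The remaining level returns a 14.9 kcal/mol barrier in electronic energy above the separated molecules at ωB97X-D/def2-TZVP//B3LYP-D3(BJ)/def2-SVP in the gas phase. Its counterpart for the two sides is a -42.7 kcal/mol reaction energy in electronic energy between the separate, relaxed molecules of the two sides at ωB97X-D/def2-TZVP//B3LYP-D3(BJ)/def2-SVP in the gas phase. In electronic energy in the gas phase, the change from B3LYP-D3(BJ)/def2-SVP to ωB97X-D/def2-TZVP//B3LYP-D3(BJ)/def2-SVP raises the barrier, counted from the separated molecules, by 7.5 kcal/mol.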